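In `C[C:1](=[CH2:2])[CH-:7][N+:3](c1ccc(C#N)cc1)=[CH2:4]>>C[C:1]1=[CH:7][N:3](c2ccc(C#N)cc2)[CH2:4][CH2:2]1` the one bond to make is C4-C2, and none has to be broken outright: N3-C4 drops to a single bond, C1-C2 drops to a single bond, and C7-C1 rises to a double bond. The starting material is an open chain of five atoms, running C2, C1, C7, N3, C4. It is neutral overall, with two formal charges on neighbouring atoms: plus on N3, minus on C7. Both ends of the chain are methylene carbons, C2 double-bonded to C1 and C4 double-bonded to N3. C1 carries a methyl group. C7 carries one hydrogen. N3 carries a phenyl ring, and that ring has a cyano group at the position opposite the nitrogen. The product is a neutral five-membered ring with one nitrogen in it. What is new there is the link between the two methylene carbons and the loss of both charges: N3 has three single bonds, and C7 is a doubly bonded ring carbon next to it.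

This reaction's class has a card (a summary in numbers, counted over reactions of one class), which rests on 49 reactions of our own computing; each is, as drawn, a 1,5-electrocyclisation of a C-vinyl azomethine ylide; these reactions all start from an N-methyl azomethine ylide with a CH2 end and a 1-substituted vinyl group on its other carbon, or an azomethine ylide with a CH2 end and a prop-1-en-2-yl group on its other carbon and a carbon group on nitrogen. The setting: electronic energy, ωB97M-V/def2-TZVP//B3LYP-D3(BJ)/def2-SVP, the gas phase; a barrier is measured from the minimum at the reactant end of the path. On the card the middle eight tenths of the barriers run from 7.5 kcal/mol to 10.5 kcal/mol, around a median of 8.8 kcal/mol. As an estimate for a member left out, the median of the others has a mean absolute error of 1.0 kcal/mol; for 88% of the members it lies within two kcal/mol. Without this reaction in the count the card's median, its estimate, is 8.8 kcal/mol. Computed for this reaction itself, the barrier is 7.8 kcal/mol. Against the card's middle eight tenths this barrier lies inside the span. By 1.0 kcal/mol the estimate is too high: a miss about as large as the card's mean error, 1.0 kcal/mol. At the saddle point, C4-C2 measures 2.43 Å to 2.54 Å in eight of ten of the card's reactions, 2.50 Å by the card's estimate and 2.54 Å in the calculation.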